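Which groups sit on the reacting atoms? The drawing is the only evidence so far: `C(C)(c1ncc(C(/[CH:2]=[CH:9]/c2ccc(cc2)O)=O)nc1)C.[CH:5]1[CH:4]=[CH:3]C[CH:1]=1.N(c1cc(cc(C(F)(F)F)c1)C(F)(F)F)C(Nc1cc(C(F)(F)F)cc(C(F)(F)F)c1)=S>>c1(cnc(cn1)C([C@@H:2]1[C@H:1]2C[C@H:3]([CH:4]=[CH:5]2)[C@H:9]1c1ccc(cc1)O)=O)C(C)C.c1(C(F)(F)F)cc(C(F)(F)F)cc(NC(=S)Nc2cc(cc(C(F)(F)F)c2)C(F)(F)F)c1`. C2 bears the ketone carbonyl, and the other side of that ketone is a pyrazine ring with an isopropyl group. C9 bears a para-hydroxyphenyl ring. C3 and C1 are the two outer carbons of the diene in the cyclopentadiene, joined through the ring methylene. The diaryl thiourea appears unchanged on both sides, and each of its nitrogens carries an aryl ring with two trifluoromethyl groups. Read left to right, the step is a Diels-Alder reaction of an unsaturated carbonyl compound with a thiourea or squaramide beside it.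

What has to change? Two bonds form: C9-C3 and C2-C1. As drawn, C2-C9, C3-C4 and C5-C1 each drop to a single bond, and C4-C5 turns into a double bond.

What may one expect from these structures before any number? The forecaster pictured the thiourea binding the carbonyl oxygen through the hydrogens on its nitrogens. It reasoned that this contact and the pyrazine ring would make the ketone a stronger acceptor. The aryl group on C9 should oppose that activation through its para hydroxyl. The forecaster argued that contacts among the bound partners would be partly lost, and that this would raise the apparent barrier. The forecaster judged the barrier from the balance of these effects. Polarisation should favour bond formation at C9, and C9-C3 should be the shorter forming bond. The forecaster expected C2-C1 to be the longer one, since C2 would carry developing enolate character.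

How far apart are the atoms of the two forming bonds at the saddle point? The optimised structure shows 2.01 Å for C9-C3 and 2.45 Å for C2-C1 in the transition state. The forecast of 2.08 Å for C9-C3 was 0.07 Å too long. The forecast of 2.60 Å for C2-C1 proved 0.15 Å too long.

A sceptic wants a second measure beside the lengths. The Wiberg bond orders come from GFN2-xTB. By that measure the two forming bonds have a bond order of 0.43 for C9-C3 at the saddle point and a bond order of 0.19 for C2-C1. The alkene bond of the substrate shows a bond order of 1.34 for C2-C9. The ring of the cyclopentadiene shows a bond order of 1.38 for C3-C4, a bond order of 1.40 for C4-C5 and a bond order of 1.51 for C5-C1.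

How high is the barrier? OrbMol v2 (a neural network potential) yielded the coordinates and energies. The potential approximates ωB97M-V in def2-TZVPD. Energies and geometries both include a correction from a small network taught on similar steps at the potential's target DFT level. Values are gas-phase electronic energy, counted from the minimum at the start of the path; at the reactant end the molecules lie together as a single complex. The calculation puts the step at an 18.2 kcal/mol barrier. The blind guess of 17.0 kcal/mol for the barrier came out 1.2 kcal/mol too low. The barrier counts from one arrangement and conformer of the partners, and a lower one is not ruled out.

What remains is the product side. The two new bonds there have a C9-C3 separation of 1.57 Å at the product end and a C2-C1 distance of 1.58 Å at the end of the path. And the energy of the whole step? The answer is a -15.1 kcal/mol reaction energy from start to end of the path, with the products together as one complex. Not drawn is a hydrogen bond at all three points, from a hydrogen on nitrogen of the diaryl thiourea to a carbonyl oxygen. The drawing leaves out a hydrogen bond from another hydrogen on nitrogen of the diaryl thiourea to a carbonyl oxygen, present at all three points. The carbonyl group on the alkene lies under the diene (endo), and the other approach is not told here.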